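`C=C/[CH:5]=[N+:9](/C)[O-:6].O=[N+]([O-])/[CH:7]=[CH:2]/C(F)(F)F`

Student: How high is the climb when these two molecules join, and where on the path does its top lie?

Tutor: Start with the bonds. Two have to be made, C5-C7 and O6-C2, in the step `C=C/[CH:5]=[N+:9](/C)[O-:6].O=[N+]([O-])/[CH:7]=[CH:2]/C(F)(F)F>>C=C[C@H:5]1[N:9](C)[O:6][C@@H:2](C(F)(F)F)[C@@H:7]1[N+](=O)[O-]`. No bond is lost outright: C5-N9 drops to a single bond, and C7-C2 drops to a single bond.

Now read the two partners atom by atom. In the left molecule, `C=C/[CH:5]=[N+:9](/C)[O-:6]`, C5 is doubly bonded to N9, and C5 also carries a vinyl group. N9 carries a methyl group and O6; N9 bears the positive formal charge and O6 the negative one. In the right molecule, `O=[N+]([O-])/[CH:7]=[CH:2]/C(F)(F)F`, C7 and C2 are joined by the double bond. C7 carries the nitro group and C2 carries the trifluoromethyl group.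

The drawn product, `C=C[C@H:5]1[N:9](C)[O:6][C@@H:2](C(F)(F)F)[C@@H:7]1[N+](=O)[O-]`, has a ring of five atoms, running round C5, N9, O6, C2 and C7. The vinyl group stays on C5, the nitro group on C7 and the trifluoromethyl group on C2. N9 and O6 carry formal charges in the left molecule and none in the product.

The step drawn here, read from left to right, is a 1,3-dipolar cycloaddition of a nitrone to an alkene. The transition state on this path is the endo one, with the nitro group as the reference group.

Before we walk the path, a word on the setting: the setting, unless another is named: electronic energy, B3LYP-D3(BJ)/def2-SVP, the gas phase, with a barrier measured from the complex of the two partners. For the bonds, the bond orders are of Wiberg's kind, in the IAO basis and the charges are IAO charges.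

Now look at the pairs C5-C7 and O6-C2, where the point at 50% of the stretch of the path in which the bonds change has an electronic energy at B3LYP-D3(BJ)/def2-SVP in the gas phase of 11.6 kcal/mol above the complex of the two partners, with 2.34 Å for C5-C7 (bond order 0.26), 1.81 Å for O6-C2 (0.51).

Where does the transition state lie? The transition state comes at 54% of the stretch of the path in which the bonds change.

How high is it? The calculation gives an 11.8 kcal/mol barrier in electronic energy above the complex of the two partners at B3LYP-D3(BJ)/def2-SVP in the gas phase. Beside it stands an 11.7 kcal/mol barrier in electronic energy above the complex of the two partners at ωB97M-V/def2-TZVP//B3LYP-D3(BJ)/def2-SVP in the gas phase.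

How far have the bond changes come there? Judged by how far the bond changes have come at the transition state, 44% on average (under 40% early, over 60% late), the transition state is central; the per cent of the stretch says where it lies on the way, which is another measure. The path runs in one stage.

Now turn once more to C5-C7 and O6-C2, where the point at 98% of the stretch of the path in which the bonds change has an electronic energy at B3LYP-D3(BJ)/def2-SVP in the gas phase of 7.4 kcal/mol below the complex of the two partners, with 1.69 Å for C5-C7 (bond order 0.85), 1.47 Å for O6-C2 (0.92).

Note that the point at 98% of that stretch is not the path's end: its energy stands 5.8 kcal/mol above the minimum at the product end of the path. The calculation puts the step as a whole at a -13.2 kcal/mol reaction energy in electronic energy between the minima at the two ends of the path at B3LYP-D3(BJ)/def2-SVP in the gas phase. For steps much like this one the more reliable ωB97M-V/def2-TZVP puts the reaction energy about 9 kcal/mol lower than B3LYP-D3(BJ)/def2-SVP does, which would make it about -22 kcal/mol for this step.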